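`[CH:4]#[N+:2][O-:1].O=C(C1CC1)[CH:8]=[CH2:9]`

Student: How high is the barrier of this cycloaddition, and how does the number depend on the level that is named with it?

Tutor: Begin with the bonds. C4-C9 forms and O1-C8 forms; these are the two new bonds, and no bond of the drawn structures breaks outright. C4-N2 drops to a double bond, and C9-C8 drops to a single bond. The reactants are `[CH:4]#[N+:2][O-:1]`, a chain of three heavy atoms with the formal negative charge on O1 and the formal positive charge on N2, and `O=C(C1CC1)[CH:8]=[CH2:9]`, in which C8 carries the ketone group with its cyclopropyl ring and C9 is the free methylene end. The oxygen end joins the substituted carbon, the carbon end joins the methylene carbon, and the product is `O=C(C1CC1)[C@@H:8]1[O:1][N:2]=[CH:4][CH2:9]1`. At the saddle point the reacting atoms form a ring of five atoms, and the ketone's carbonyl group is s-cis to the reacting C9-C8 double bond.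

The saddle point and the minima on both sides were optimised at B3LYP-D3(BJ)/def2-SVP in the gas phase; every other level is a single point on those structures. What is open, then? What does going to each of the other levels do to the barrier, and which way? How high is the barrier at each of them? And what does the reaction energy come to?

A convention comes before any number: unless something else is named, an energy here is an electronic energy at B3LYP-D3(BJ)/def2-SVP in the gas phase, and a barrier is counted from the separated molecules.

Now the shifts, taking one family of levels and then the other. Going from B3LYP-D3(BJ)/def2-SVP to M06-2X/6-31G(d)//B3LYP-D3(BJ)/def2-SVP, in electronic energy in the gas phase, raises the barrier, counted from the separated molecules, by 3.4 kcal/mol. With the other basis set of that family, going from B3LYP-D3(BJ)/def2-SVP to M06-2X/6-311+G(d,p)//B3LYP-D3(BJ)/def2-SVP, in electronic energy in the gas phase, raises the barrier, counted from the separated molecules, by 5.1 kcal/mol. Turning to the second family, going from B3LYP-D3(BJ)/def2-SVP to ωB97X-D/def2-SVP//B3LYP-D3(BJ)/def2-SVP, in electronic energy in the gas phase, raises the barrier, counted from the separated molecules, by 3.9 kcal/mol. For the remaining level, going from B3LYP-D3(BJ)/def2-SVP to ωB97X-D/6-311+G(d,p)//B3LYP-D3(BJ)/def2-SVP, in electronic energy in the gas phase, raises the barrier, counted from the separated molecules, by 5.0 kcal/mol.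

With the shifts told, the barriers themselves can stand side by side: keeping the structures of the saddle point and of the minima on both sides as B3LYP-D3(BJ)/def2-SVP gave them, the barrier in electronic energy above the separated molecules in the gas phase is 5.4 kcal/mol at B3LYP-D3(BJ)/def2-SVP, 10.5 kcal/mol at M06-2X/6-311+G(d,p), 8.9 kcal/mol at M06-2X/6-31G(d), 10.4 kcal/mol at ωB97X-D/6-311+G(d,p) and 9.4 kcal/mol at ωB97X-D/def2-SVP.

The reaction energies are a separate matter. At the level of the geometries the computed result is a reaction energy of -42.8 kcal/mol in electronic energy between the separate, relaxed molecules of the two sides at B3LYP-D3(BJ)/def2-SVP in the gas phase. The single points yield a reaction energy of -53.8 kcal/mol in electronic energy between the separate, relaxed molecules of the two sides at M06-2X/6-31G(d)//B3LYP-D3(BJ)/def2-SVP in the gas phase, and then a reaction energy of -48.7 kcal/mol in electronic energy between the separate, relaxed molecules of the two sides at M06-2X/6-311+G(d,p)//B3LYP-D3(BJ)/def2-SVP in the gas phase. In the second family the calculation finds a reaction energy of -48.9 kcal/mol in electronic energy between the separate, relaxed molecules of the two sides at ωB97X-D/def2-SVP//B3LYP-D3(BJ)/def2-SVP in the gas phase, and then a reaction energy of -46.8 kcal/mol in electronic energy between the separate, relaxed molecules of the two sides at ωB97X-D/6-311+G(d,p)//B3LYP-D3(BJ)/def2-SVP in the gas phase.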